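Notes to self on what "the barrier" means for this cycloaddition. Start from the drawings. The diene `[CH2:5]=[CH:3]/[CH:8]=[CH:6]/COC` carries a methoxymethyl group on C6, and its other terminus C5 is a plain methylene end. The dienophile `O=C/[CH:9]=[CH:4]/Cl` has the aldehyde group on C9 and the chlorine on C4. Two bonds form, C5-C4 and C6-C9. C3-C8 rises to a double bond, while C5-C3, C8-C6 and C4-C9 each drop to a single bond. The product `COC[C@H]1C=CC[C@@H](Cl)[C@@H]1C=O` has methoxymethyl and aldehyde on neighbouring ring carbons. The reacting atoms form a ring of six atoms at the saddle point, which is exo with the enal s-cis.

The forecaster reasoned that six electrons move in a loop and that no intermediate would appear. It reasoned that the aldehyde drains density from the dienophile's double bond and that this should keep the climb moderate. The forecaster thought the exo arrangement and the chlorine next to the closing bond would each push the barrier up slightly. For the reaction energy the forecaster argued that trading two pi bonds for two sigma bonds should release much energy, and that the substituents would trim this only slightly.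

Convention before any number: energies are given in electronic energy at ωB97M-V/def2-TZVP//B3LYP-D3(BJ)/def2-SVP in the gas phase, unless something else is named, and a barrier is counted from the separated molecules. For the saddle point the calculation gives a barrier of 17.9 kcal/mol in electronic energy above the separated molecules at ωB97M-V/def2-TZVP//B3LYP-D3(BJ)/def2-SVP in the gas phase. On the height of the climb, the blind forecast of 19.0 kcal/mol for the barrier in electronic energy above the separated molecules at ωB97M-V/def2-TZVP//B3LYP-D3(BJ)/def2-SVP in the gas phase was 1.1 kcal/mol too high, which counts as a hit. The other side of the step comes out as a reaction energy of -47.8 kcal/mol in electronic energy between the separate, relaxed molecules of the two sides at ωB97M-V/def2-TZVP//B3LYP-D3(BJ)/def2-SVP in the gas phase. The blind forecast of -38.0 kcal/mol for the reaction energy in electronic energy between the separate, relaxed molecules of the two sides at ωB97M-V/def2-TZVP//B3LYP-D3(BJ)/def2-SVP in the gas phase was 9.8 kcal/mol too high.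

Now the kinds of energy, same saddle point throughout. With vibrations in their ground state I get a barrier of 20.0 kcal/mol in electronic energy with zero-point energy above the separated molecules at ωB97M-V/def2-TZVP//B3LYP-D3(BJ)/def2-SVP in the gas phase. The thermal version is a barrier of 19.1 kcal/mol in enthalpy above the separated molecules at ωB97M-V/def2-TZVP//B3LYP-D3(BJ)/def2-SVP in the gas phase. The next kind is a barrier of 33.7 kcal/mol in free energy (harmonic, 1 atm) above the separated molecules at ωB97M-V/def2-TZVP//B3LYP-D3(BJ)/def2-SVP in the gas phase. Treating the low modes differently yields a barrier of 34.3 kcal/mol in free energy (low modes after Grimme, 1 atm) above the separated molecules at ωB97M-V/def2-TZVP//B3LYP-D3(BJ)/def2-SVP in the gas phase. The standard state of a free energy is the reference concentration or pressure assigned to every species, a fixed molar concentration for dissolved species as against a fixed pressure for a gas. Switching the harmonic value to the molar reference leaves a barrier of 31.8 kcal/mol in free energy (harmonic, 1 M) above the separated molecules at ωB97M-V/def2-TZVP//B3LYP-D3(BJ)/def2-SVP in the gas phase.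

Last, the starting point of the count. The two partners can form a complex, and from that zero the same saddle point has a barrier of 20.6 kcal/mol in electronic energy above the complex of the two partners at ωB97M-V/def2-TZVP//B3LYP-D3(BJ)/def2-SVP in the gas phase. The free-energy counterpart from that zero is a barrier of 23.7 kcal/mol in free energy (harmonic, 1 M) above the complex of the two partners at ωB97M-V/def2-TZVP//B3LYP-D3(BJ)/def2-SVP in the gas phase.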